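`CCC[C:7]([C-:5](C(F)(F)F)[N+:4](C)=[CH2:8])=[O:9]>>CCC[C:7]1=[C:5](C(F)(F)F)[N:4](C)[CH2:8][O:9]1`

`COC[C:7]([C-:5](C(F)(F)F)[N+:4](C)=[CH2:8])=[O:9]>>COC[C:7]1=[C:5](C(F)(F)F)[N:4](C)[CH2:8][O:9]1`

As drawn, from left to right, either reaction is a ring closure of an acyl azomethine ylide to a 4-oxazoline.

The single change between the two structures lies in the group on C7: the propyl member carries a propyl group there, and the methoxymethyl member carries a methoxymethyl group, whose oxygen takes the place of the central methylene of the propyl chain. Everything else is the same in both reactants. C7 is a ketone carbon, double-bonded to O9 and singly bonded to C5. C5 bears the formal negative charge and a trifluoromethyl group, and it is bonded to N4. N4 bears the formal positive charge and a methyl group, and it is double-bonded to the methylene carbon C8. In both reactions C8-O9 forms and closes the ring, and no bond breaks. C5-C7 rises to a double bond, while N4-C8 and C7-O9 each drop to a single bond. The varied group is bonded to C7, which keeps the same neighbours throughout. C7 is bonded to O9, one end of the new bond, so the group stands next to a reacting atom. Each product holds a five-membered ring containing one oxygen and one nitrogen. Its atoms run O9, C7, C5, N4, C8, and the varied group stands on the ring at C7.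

Electronic energy and the gas phase apply to every barrier here; one set of geometries, from B3LYP-D3(BJ)/def2-SVP, serves both levels; either member's barrier starts from the reactant at its lowest located minimum; which barrier is the lower is said only for gaps over 1.0 kcal/mol. The propyl member comes to a barrier of 4.0 kcal/mol at M06-2X/def2-TZVP, the methoxymethyl member to one of 5.1 kcal/mol, a gap of 1.1 kcal/mol with the propyl member as the lower. The barriers at ωB97M-V/def2-TZVP are 1.3 kcal/mol for the propyl member and 2.4 kcal/mol for the methoxymethyl member, a gap of 1.1 kcal/mol with the propyl member as the lower. Set against M06-2X/def2-TZVP, ωB97M-V/def2-TZVP moves the propyl member's barrier by -2.7 kcal/mol and the methoxymethyl member's by -2.7 kcal/mol; the gap, the methoxymethyl member's barrier less the propyl member's, stays at +1.1 kcal/mol: unchanged to the tenth. Across 30 counted pairs of 33 reactions in this class, barriers move by 2.7 kcal/mol in the median, gaps by 0.1 kcal/mol, each taken without its sign; in eight of ten pairs the gap moves by 0.2 kcal/mol at most; of the 12 pairs whose gap is called at M06-2X/def2-TZVP, the order at ωB97M-V/def2-TZVP is the same in 12, the reverse in none and too close to call in none; this pair is among those counted. Where a further pair of the class comes in, the gap at ωB97M-V/def2-TZVP is estimated as the gap at M06-2X/def2-TZVP, plus or minus 0.2 kcal/mol in eight cases of ten; the barriers themselves move at least twice as far: 2.7 kcal/mol in the median against 0.1 kcal/mol; none of these numbers says how accurate either level is. With 0.0 kcal/mol, the move of this pair's gap lies within the allowance of 0.2 kcal/mol; the propyl member has the lower barrier at M06-2X/def2-TZVP and at ωB97M-V/def2-TZVP alike: the order holds.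

How often such an estimate holds was counted on some computed cases of the class; for further cases it may hold less often.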